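Let us start with what stands on the board and take our time over it. On the left we draw `C[C:3](Cl)=[C:9]=O`. Its C3 carries a methyl group and a chlorine atom, and it is double-bonded to C9, which in turn is double-bonded to an oxygen atom of its own. Beside it we draw `FC(F)(F)C=[C:1]=[O:7]`. Here C1 stands between O7 and a carbon atom that bears one hydrogen atom and the trifluoromethyl group. Each molecule on the left therefore has a carbon atom with two double bonds: C9 in the one, C1 in the other.

Now the connections. Two bonds form, C3-C1 and C9-O7. C3-C9 drops to a single bond, and C1-O7 drops to a single bond. The drawn product, `C[C@:3]1(Cl)[C:9](=O)[O:7]/[C:1]1=C/C(F)(F)F`, holds a four-membered ring. In that ring, O7 links C1 to C9, and C3 closes the circuit between C9 and C1. The methyl group and the chlorine atom stay on C3, C9 keeps its carbonyl oxygen, and the carbon atom with the trifluoromethyl group stands outside the ring, double-bonded to C1.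

The step drawn here, read from left to right, is a [2+2] cycloaddition of two ketenes to a 4-alkylidene beta-lactone (the diketene type).

What would one reason from these structures alone? Let us write that on the board too. The forecaster reasoned that the trifluoromethyl group would pull electron density from its ketene. It thought that this pull would make C1 strongly electrophilic. The methyl group and the chlorine lone pairs were thought to lend density to C3. The forecaster concluded that C3 would be the nucleophilic end of the pair. C3 should then add to C1 first and should leave charge separated across the two molecules. O7 would then close onto C9 to relieve that charge. The forecaster reasoned that this second closure would stem from the charge built by the first. It expected a path in two stages, a bond-forming stage and then a ring-closing stage. The match between C3 and C1 should lower the barrier against an unactivated ketene pair, and the loss of two pi bonds should push it back up. The transition state was thought to have C9-O7 still long. The forecaster judged that the transition state would be central, midway between reactants and product.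

Now we turn to the calculation and walk the path from the reactant end. What follows is electronic energy at B3LYP-D3(BJ)/def2-SVP in the gas phase wherever nothing else is named, with each barrier counted from the complex of the two partners. By bond order is meant the Wiberg bond order in the IAO basis.

We take a point on the climb and read two distances there, C3-C1 and C9-O7, each with its bond order. 26% into the stretch of the path in which the bonds change, the electronic energy at B3LYP-D3(BJ)/def2-SVP in the gas phase stands at 19.0 kcal/mol above the complex of the two partners; C3-C1 is 2.08 Å long (bond order 0.31), C9-O7 is 2.48 Å long (0.06).

Where does the transition state lie? The transition state comes at 36% of the stretch of the path in which the bonds change. On its place along the path, the blind forecast that the transition state would be central does not hold: judged by how far the bond changes have come, the transition state is early.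

How high is that saddle point? The calculation gives a 20.7 kcal/mol barrier in electronic energy above the complex of the two partners at B3LYP-D3(BJ)/def2-SVP in the gas phase. Right beside it stands a 21.9 kcal/mol barrier in electronic energy above the complex of the two partners at ωB97M-V/def2-TZVP//B3LYP-D3(BJ)/def2-SVP in the gas phase. The blind forecast of 16.0 kcal/mol for the barrier in electronic energy above the complex of the two partners at B3LYP-D3(BJ)/def2-SVP in the gas phase was 4.7 kcal/mol too low.

Do C3-C1 and C9-O7 change together or one after the other? At the transition state, C9-O7 is less advanced than C3-C1. Along the way, C3-C1 reaches half of its change at 36% of the stretch of the path in which the bonds change, and C9-O7 reaches half of its change at 68% of that stretch. For the sequence of the two bonds, the blind forecast that C3-C1 would change before C9-O7 along the path holds: along the path C3-C1 changes before C9-O7.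

How many stages does the path run through? The forecast that the path would run in two stages does not hold: the path has a single stage.

Let us go back to the same two distances and their bond orders, now at a point past the saddle. 74% into the stretch of the path in which the bonds change, the electronic energy at B3LYP-D3(BJ)/def2-SVP in the gas phase stands at 0.3 kcal/mol above the complex of the two partners; C3-C1 is 1.57 Å long (bond order 0.89), C9-O7 is 1.79 Å long (0.57). The point at 74% of that stretch is not the path's end: its energy stands 29.0 kcal/mol above the minimum at the product end of the path. The calculation finds a reaction energy in electronic energy between the minima at the two ends of the path at B3LYP-D3(BJ)/def2-SVP in the gas phase that comes to -28.7 kcal/mol.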